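Two bonds have to be made in `C1CC1[N+:3](=[CH2:4])[O-:2].COC(=O)CC[C:9]#[CH:6]>>COC(=O)CC[C:9]1=[CH:6][O:2][N:3](C2CC2)[CH2:4]1`: C4-C9 and O2-C6. Read from the drawing, C4-N3 drops to a single bond, while C9-C6, drawn triple in the alkyne, is drawn double in the product. The product carries a ring of five atoms. N3 keeps the cyclopropyl group, and C9 keeps the chain that ends in the ester group. As drawn, from left to right, this step is a 1,3-dipolar cycloaddition of a nitrone to an alkyne.

This discussion concerns one saddle point, for which several numbers can be quoted, each of them correct in its own terms. How high is the barrier? In which kind of energy is it told, and what happens to the number as thermal terms enter? From which zero is it counted?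

For the reference value, here the level is ωB97M-V/def2-TZVP//B3LYP-D3(BJ)/def2-SVP in the gas phase, energies are told in electronic energy and a barrier is measured from the separated molecules, save where something else is named. The calculation places the saddle point at a 13.3 kcal/mol barrier above the separated molecules, in electronic energy at ωB97M-V/def2-TZVP//B3LYP-D3(BJ)/def2-SVP in the gas phase. Next in the sequence of energies comes a 15.1 kcal/mol barrier above the separated molecules, in electronic energy with zero-point energy at ωB97M-V/def2-TZVP//B3LYP-D3(BJ)/def2-SVP in the gas phase. Enthalpy is the following stage, with a 14.3 kcal/mol barrier above the separated molecules, in enthalpy at ωB97M-V/def2-TZVP//B3LYP-D3(BJ)/def2-SVP in the gas phase.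

The free energy of activation is the difference in Gibbs free energy between the saddle point and the state from which the count starts. The first value of this kind is a 28.9 kcal/mol barrier above the separated molecules, in free energy (harmonic, 1 atm) at ωB97M-V/def2-TZVP//B3LYP-D3(BJ)/def2-SVP in the gas phase. The treatment of the low modes enters with a 29.3 kcal/mol barrier above the separated molecules, in free energy (low modes after Grimme, 1 atm) at ωB97M-V/def2-TZVP//B3LYP-D3(BJ)/def2-SVP in the gas phase. A change of standard state then leads to a 27.4 kcal/mol barrier above the separated molecules, in free energy (low modes after Grimme, 1 M) at ωB97M-V/def2-TZVP//B3LYP-D3(BJ)/def2-SVP in the gas phase. Its harmonic counterpart is a 27.0 kcal/mol barrier above the separated molecules, in free energy (harmonic, 1 M) at ωB97M-V/def2-TZVP//B3LYP-D3(BJ)/def2-SVP in the gas phase.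

Where, then, does the count begin? The two partners also form a complex, which offers a second zero at the reactant end of the path. This zero comes with a 20.6 kcal/mol barrier above the complex of the two partners, in electronic energy at ωB97M-V/def2-TZVP//B3LYP-D3(BJ)/def2-SVP in the gas phase. On the free-energy side, the same zero comes with a 22.7 kcal/mol barrier above the complex of the two partners, in free energy (low modes after Grimme, 1 M) at ωB97M-V/def2-TZVP//B3LYP-D3(BJ)/def2-SVP in the gas phase. Counted from the complex of the two partners the barrier in electronic energy at B3LYP-D3(BJ)/def2-SVP in the gas phase is 9.8 kcal/mol higher than counted from the separated molecules. One caution: in a basis of this size each partner borrows the other's basis functions once the two are close, which lowers the complex and the transition state by a few kcal/mol against the separated molecules (basis-set superposition).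

What remains is where the step leads. The step shows a -39.3 kcal/mol reaction energy between the minima at the two ends of the path, in electronic energy at ωB97M-V/def2-TZVP//B3LYP-D3(BJ)/def2-SVP in the gas phase. The same path has a -37.3 kcal/mol reaction energy between the minima at the two ends of the path, in electronic energy at B3LYP-D3(BJ)/def2-SVP in the gas phase.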